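In `C1C[C:7](=[O+:5][O-:3])C1.CC[OH:8]>>CC[O:8][C:7]1([O:5][OH:3])CCC1`, C7-O8 and O3-H8 are the bonds to be made, and O8-H8 is the bond to be broken. As drawn, from left to right, this step is an addition of the O-H bond of a single water or alcohol molecule across a carbonyl oxide, computed in the gas phase. On the left side, `[O-:3][O+:5]=[C:7]1CCC1` is built on a four-membered carbon ring. One ring carbon, C7, carries a double bond to O5; O5 bears the formal positive charge and is bonded to O3, which bears the formal negative charge. Its partner `CC[OH:8]` is ethanol, in which O8 holds an ethyl group and H8. The right side is a single molecule, `CC[O:8][C:7]1([O:5][OH:3])CCC1`. In it, C7-O5 drops to a single bond. C7 carries four single bonds: to two ring methylene carbons, to the ethoxy oxygen O8, and to O5 of a hydroperoxy group, whose end atom O3 holds the former H8. The product has no formal charges. A reaction energy is the difference between the separate, relaxed molecules of the two sides; one set of geometries, optimised at B3LYP-D3(BJ)/def2-SVP, serves both levels; all energies are electronic energies in the gas phase. This step's reaction energy reads -52.3 kcal/mol at M06-2X/def2-TZVP and -51.0 kcal/mol at ωB97M-V/def2-TZVP; the shift is +1.3 kcal/mol. In this class, with 124 steps counted, the shift has a median of +1.6 kcal/mol, eight of ten from +0.6 kcal/mol to +2.2 kcal/mol; this step, one of those counted, lies inside that span. For a further step of this class, add 1.6 kcal/mol to the value at M06-2X/def2-TZVP, and the result estimates that step's reaction energy at ωB97M-V/def2-TZVP, usually to within 1.0 kcal/mol (how far that span reaches from its median); it is the shift's spread that the margin measures: how near either level comes to the true value is another matter; 1.0 kcal/mol of margin on a median of 1.6 kcal/mol is more than half: what carries to a further step is the direction of the shift more than its size. For this step the rule yields -52.3 kcal/mol plus 1.6 kcal/mol, that is -50.7 kcal/mol, where ωB97M-V/def2-TZVP gives -51.0 kcal/mol, 0.3 kcal/mol away, inside the margin; if the 1.6 kcal/mol is left out, the gap comes to 1.3 kcal/mol.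

How often such an estimate holds was counted on some computed cases of the class; for further cases it may hold less often.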